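Look at the two molecules before anything else. The ylide `[CH2-:5]/[N+:1](C)=[CH:8]/C#N` has a positive nitrogen N1 that carries a methyl group and stands between two carbons: C5, a bare methylene end drawn with the negative charge, and C8, which bears a cyano group. The alkene `[CH2:3]=[CH:2]C(=O)N(C)C` has C2 next to the dimethylamide carbonyl and C3 as its free methylene end. What must happen? C8-C2 forms and C5-C3 forms, so a five-membered ring closes, giving `CN(C)C(=O)[C@H]1CCN(C)[C@H]1C#N`, with the cyano group and the amide group on neighbouring carbons. The transition state studied is the endo one, with the amide carbonyl s-cis to the C2-C3 double bond.

How high would you put the climb from the drawings alone? The forecaster reasoned that the ylide is a reactive partner and that the amide makes the alkene a good taker. A low but positive barrier was therefore expected. The forecaster thought that two sigma bonds replacing two pi bonds, along with the loss of charge separation, should release much energy. It reasoned that the cyano group steadies the ylide and should trim that release somewhat.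

Now the convention: barriers are counted from the separated molecules; unless something else is named they are given in electronic energy, in the gas phase, at ωB97M-V/def2-TZVP//B3LYP-D3(BJ)/def2-SVP. For this saddle point you get a -7.4 kcal/mol barrier in electronic energy above the separated molecules at ωB97M-V/def2-TZVP//B3LYP-D3(BJ)/def2-SVP in the gas phase. On the height of the climb, the blind forecast of 8.0 kcal/mol for the barrier in electronic energy above the separated molecules at ωB97M-V/def2-TZVP//B3LYP-D3(BJ)/def2-SVP in the gas phase was 15.4 kcal/mol too high. The product side comes out with a -63.3 kcal/mol reaction energy in electronic energy between the separate, relaxed molecules of the two sides at ωB97M-V/def2-TZVP//B3LYP-D3(BJ)/def2-SVP in the gas phase. The blind forecast of -42.0 kcal/mol for the reaction energy in electronic energy between the separate, relaxed molecules of the two sides at ωB97M-V/def2-TZVP//B3LYP-D3(BJ)/def2-SVP in the gas phase was 21.3 kcal/mol too high.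

Which other numbers describe the same saddle point? Start with the kind of energy: going from electronic energy to electronic energy with zero-point energy at B3LYP-D3(BJ)/def2-SVP in the gas phase raises the barrier, counted from the separated molecules, by 2.2 kcal/mol. The enthalpy of activation is the enthalpy of the saddle point minus that of the starting molecules, thermal terms included. Here going from electronic energy to enthalpy at B3LYP-D3(BJ)/def2-SVP in the gas phase raises the barrier, counted from the separated molecules, by 1.3 kcal/mol. Next comes the free energy, where the computed value is an 8.9 kcal/mol barrier in free energy (harmonic, 1 atm) above the separated molecules at ωB97M-V/def2-TZVP//B3LYP-D3(BJ)/def2-SVP in the gas phase. With the low modes handled after Grimme you find a 9.0 kcal/mol barrier in free energy (low modes after Grimme, 1 atm) above the separated molecules at ωB97M-V/def2-TZVP//B3LYP-D3(BJ)/def2-SVP in the gas phase. Changing the standard state leaves a 7.1 kcal/mol barrier in free energy (harmonic, 1 M) above the separated molecules at ωB97M-V/def2-TZVP//B3LYP-D3(BJ)/def2-SVP in the gas phase.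

What do other levels say? Side by side, keeping the structures of the saddle point and of the minima on both sides as B3LYP-D3(BJ)/def2-SVP gave them, the barrier in electronic energy above the separated molecules in the gas phase is -12.3 kcal/mol at B3LYP-D3(BJ)/def2-SVP, -7.2 kcal/mol at M06-2X/def2-TZVP, -9.7 kcal/mol at ωB97X-D/def2-SVP, -5.8 kcal/mol at ωB97X-D/def2-TZVP and -7.4 kcal/mol at ωB97M-V/def2-TZVP. Last, the medium: going from the gas phase to the SMD (solvation model based on density) continuum model of toluene at B3LYP-D3(BJ)/def2-SVP, in electronic energy, raises the barrier, counted from the separated molecules, by 3.0 kcal/mol, and going from the gas phase to the SMD (solvation model based on density) continuum model of acetonitrile at B3LYP-D3(BJ)/def2-SVP, in electronic energy, raises the barrier, counted from the separated molecules, by 4.6 kcal/mol.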